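Study notes on the pyrone step, with the groups at the reacting atoms as the drawing has them: `O=c1o[cH:3][cH:1][cH:2][cH:7]1.COC(=O)[C:4](OC(C)=O)=[CH2:5]>>COC(=O)[C@@:4]1(OC(C)=O)[C@H:7]2C(=O)O[C@H:3]([CH:1]=[CH:2]2)[CH2:5]1`. As drawn, from left to right, this step is a Diels-Alder reaction of a 2-pyrone with an alkene.

The pyrone is a ring of six atoms: the lactone carbonyl carbon, the ring oxygen, then C3, C1, C2 and C7 in turn. C3 carries one hydrogen and is bonded to the ring oxygen. C7 carries one hydrogen and is bonded to the carbonyl carbon. C1 and C2 each carry one hydrogen and no other group. Drawn with alternating bonds, the ring has its two carbon-carbon double bonds at C1-C3 and C7-C2, joined through C2-C1, and C3, C1, C2 and C7 are the diene.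

In the alkene the double bond is C4-C5. C5 is a methylene end with two hydrogens. C4 has no hydrogen and carries both substituents: the methyl ester group through its carbonyl carbon, and the acetoxy group through oxygen.

Two bonds form and no bond breaks. C7-C4 forms, joining the ring carbon beside the lactone carbonyl to the alkene carbon with the two groups. C3-C5 forms, joining the ring carbon beside the ring oxygen to the methylene end. C1-C3 drops to a single bond, C7-C2 drops to a single bond, and C4-C5 drops to a single bond. C2-C1 rises to a double bond.

New in the product is a carbocycle of six atoms, C3, C1, C2, C7, C4 and C5, whose one double bond is C2-C1. The ring oxygen and the carbonyl carbon now form a lactone bridge from C3 to C7. C4 now bears the ester group, the acetoxy group, C7 and C5.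

B3LYP-D3(BJ)/def2-SVP for energies, geometries and harmonic frequencies alike, ideal gases at 298.15 K and 1 atm each; in this class two molecules meet at the saddle point, and barriers count from the separated molecules. The Gibbs free energy of activation is the electronic barrier plus the changes in zero-point energy and thermal enthalpy, plus the entropy term, which is minus the temperature times the change in entropy. This reaction's barrier: 13.6 kcal/mol in electronic energy, 28.4 kcal/mol in free energy; the correction is +14.8 kcal/mol. By itself the entropy term is +14.3 kcal/mol: two molecules that moved freely are one unit at the saddle point, and that motion is now vibration. In the 34 reactions counted for this class the median correction is +15.5 kcal/mol, four in five from +14.8 kcal/mol to +16.1 kcal/mol; here it lies at the lower end of that range. A margin of 0.7 kcal/mol around the electronic barrier plus 15.5 kcal/mol took in at least four in five of these reactions: keep it for a further reaction. 13.6 kcal/mol plus 15.5 kcal/mol makes 29.1 kcal/mol; computed: 28.4 kcal/mol; the gap, 0.7 kcal/mol, lies inside the margin.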